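The trifluoromethyl member: `CC(C)(C(F)(F)F)[C:9]#[CH:7].C1CO[BH:2]O1>>CC(C)(C(F)(F)F)[C:9](=[CH2:7])[B:2]1OCCO1`

The methoxycarbonyloxy member: `COC(=O)OC(C)(C)[C:9]#[CH:7].C1CO[BH:2]O1>>COC(=O)OC(C)(C)[C:9](=[CH2:7])[B:2]1OCCO1`

The two reactions drawn here belong to one class: read from left to right, each is a hydroboration of an alkyne by a free monomeric borane, boron and hydrogen adding to one side over four centres.

The single change between the two reactions is one group on the alkyne: the trifluoromethyl member carries a trifluoromethyl group, bound through its carbon, and the methoxycarbonyloxy member carries a methoxycarbonyloxy group in that position, bound through an oxygen atom. The rest of the drawing is shared. Each alkyne is terminal: C7 bears one hydrogen, and C9 is bonded to a saturated carbon that also holds two methyl groups. The changed group is the fourth substituent on this saturated carbon, which stands next to the reacting atom C9; no bond to that carbon forms or breaks. The borane is the same molecule in both reactions: a five-membered ring of one boron, two oxygens and two carbons, with one hydrogen on the boron. In both reactions two bonds form and one breaks: C9-B2 and C7-H2 form, and B2-H2 breaks. C9-C7 is a triple bond in the alkyne and a double bond in the product. Each product is an alkene with a methylene end at C7, which carries the former H2 beside its original hydrogen. C9 in the product holds the intact boron ring and the saturated carbon with its methyl groups and the changed group.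

For either member a barrier is the height above the separated molecules; the geometries come from B3LYP-D3(BJ)/def2-SVP for both kinds of energy, the harmonic frequencies from the same level; a gap is called only where it is larger than 1.0 kcal/mol; every barrier below is computed at B3LYP-D3(BJ)/def2-SVP in the gas phase; a free energy here means 298.15 K and an ideal gas at 1 atm for every molecule; the free energy, unlike the electronic energy, counts that two separate molecules give up free motion to reach one saddle point.

In electronic energy the barrier is 29.6 kcal/mol for the trifluoromethyl member and 25.3 kcal/mol for the methoxycarbonyloxy member: the methoxycarbonyloxy member has the lower barrier, by 4.3 kcal/mol.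

In free energy one finds a barrier of 42.3 kcal/mol for the trifluoromethyl member and of 39.7 kcal/mol for the methoxycarbonyloxy member: the two lie 2.6 kcal/mol apart, and the methoxycarbonyloxy member has the lower barrier.

With the change of the kind of energy the trifluoromethyl member's barrier moves by +12.7 kcal/mol and the methoxycarbonyloxy member's by +14.4 kcal/mol; with its sign, as the methoxycarbonyloxy member's barrier less the trifluoromethyl member's, the gap reads -4.3 kcal/mol and then -2.6 kcal/mol: a move of 1.7 kcal/mol.

Over 37 counted pairs, made of 43 reactions of this class, a gap moves by 0.6 kcal/mol in the median where a barrier moves by 12.0 kcal/mol (sizes alone), and by 1.3 kcal/mol or less in eight pairs of ten; the order that is called in electronic energy, in 30 pairs, stands in free energy in 30, is turned round in none and is too close to call in none; this pair is among those counted.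

Turning to a further pair of the class, take the gap in electronic energy as the estimate of the gap in free energy, usually to within 1.3 kcal/mol; against a gap's 0.6 kcal/mol, a barrier's own median move is 12.0 kcal/mol: twice as much or more; none of these numbers says how accurate the harmonic treatment is.

This pair's gap moves by 1.7 kcal/mol, beyond the allowance of 1.3 kcal/mol; and the order stands: the lower barrier is the methoxycarbonyloxy member's in electronic energy and in free energy.

How often such an estimate holds was counted on some computed cases of the class; for further cases it may hold less often.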